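`Brc1ccc(C2([S@H+:2][SiH2-:5])CC2)cc1>>Brc1ccc(C2([S:2][SiH3:5])CC2)cc1`

`CC(C)(C)C1([S@@H+:2][SiH2-:5])CC1>>CC(C)(C)C1([S:2][SiH3:5])CC1`

The two reactions shown share their class: either one, taken from left to right as drawn, is a shift of a hydrogen from sulfur to silicon in the Lewis adduct of a silylene with a single thiol molecule, the second half of the insertion into the S-H bond, computed in the gas phase.

One group separates the two structures: the 4-bromophenyl member carries a 4-bromophenyl group where the tert-butyl member carries a tert-butyl group. On the left-hand side of each reaction, S2 is drawn with a formal plus charge and holds three neighbours: a carbon of a cyclopropane ring, Si5 and H2. Si5 is drawn with a formal minus charge and holds S2 and two hydrogens. On the right-hand side both formal charges are gone. S2 now holds the ring carbon and Si5, and Si5 holds S2 and three hydrogens, one of them the former H2. Reading across, the right-hand side of each member has the Si5-H2 bond, which the left-hand side lacks, and the S2-H2 bond is lost; these two bond changes are the same in both members. The changed group is attached to the ring carbon that holds S2. On both sides of each reaction, that places it one atom away from S2, with the ring carbon in between, and two atoms away from Si5.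

The four reaction energies are electronic energies, computed for the gas phase; reaction energies are ranked with their signs, the more negative being the lower, and not ranked at 1.0 kcal/mol or less apart; the structures of reactants and products were optimised once, at B3LYP-D3(BJ)/def2-SVP, and both levels use them; one definition serves both members: right-hand side less left-hand side, taken between the reactant and the product, each at its lowest located minimum.

At M06-2X/def2-TZVP the reaction energy of the 4-bromophenyl member is -46.1 kcal/mol and that of the tert-butyl member -43.9 kcal/mol, so that the 4-bromophenyl member lies 2.2 kcal/mol lower.

The reaction energies at ωB97M-V/def2-TZVP are -45.5 kcal/mol (the 4-bromophenyl member) and -43.4 kcal/mol (the tert-butyl member): a difference of 2.1 kcal/mol, and the 4-bromophenyl member lies lower.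

On paper, the tert-butyl member's reaction forwards and the 4-bromophenyl member's backwards add up to an exchange, whose energy is the tert-butyl member's reaction energy less the 4-bromophenyl member's.

Between M06-2X/def2-TZVP and ωB97M-V/def2-TZVP the shifts in reaction energy are +0.6 kcal/mol for the 4-bromophenyl member, +0.5 kcal/mol for the tert-butyl member; the difference was +2.2 kcal/mol and becomes +2.1 kcal/mol: a change of 0.1 kcal/mol.

For 123 counted pairs from 117 reactions of the class, a reaction energy shifts by 0.6 kcal/mol in the median, a difference by 0.1 kcal/mol (sizes only); eight in ten differences change by 0.3 kcal/mol at most; a lower member can be named at M06-2X/def2-TZVP in 66 pairs: at ωB97M-V/def2-TZVP the same member is lower in 60, the other in none, and the call is too close in 6; this pair is one of the pairs counted for the class.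

For one more pair from the class, the difference at M06-2X/def2-TZVP serves as the estimate at ωB97M-V/def2-TZVP, to within 0.3 kcal/mol eight times out of ten; the lower member stays the lower in 60 of 66 pairs that can be ranked; one reaction energy alone shifts by 0.6 kcal/mol in the median, at least double the 0.1 kcal/mol of a difference; what is measured is the change of level, not the error of either level.

In this pair the difference changes by 0.1 kcal/mol, within the rule's 0.3 kcal/mol; the ranking is the same both times: the 4-bromophenyl member lies lower at M06-2X/def2-TZVP and at ωB97M-V/def2-TZVP.

How often such an estimate holds was counted on some computed cases of the class; for further cases it may hold less often.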